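`C[C:3]1=[C:5](C(=O)C(F)(F)F)[C@@H:8]2CC[C@H:2]1[C:9]2=[O:6]>>C[C:3]1=[CH:2]CC[CH:8]=[C:5]1C(=O)C(F)(F)F.[C-:9]#[O+:6]`

`C[C:3]1=[C:5](c2cccc(F)c2)[C@@H:8]2CC[C@H:2]1[C:9]2=[O:6]>>C[C:3]1=[CH:2]CC[CH:8]=[C:5]1c1cccc(F)c1.[C-:9]#[O+:6]`

Read from left to right, both reactions drawn here are of one class: each is a cheletropic loss of carbon monoxide from a cyclic ketone to a diene.

In the trifluoroacetyl member and the 3-fluorophenyl member alike, the reactant is a bicyclic ketone: a six-membered carbocycle with a one-carbon carbonyl bridge across it. The bridge carbon C9 bears O6 and is bonded to the two bridgeheads C8 and C2, which are also linked by a chain of two methylene groups. The ring also holds the double bond C3-C5, with a methyl group on C3. Two bonds break, C8-C9 and C2-C9, both of them at C9, and no new bond between two atoms forms. As drawn, C5-C3 drops to a single bond, while C8-C5 and C3-C2 each rise to a double bond. C9-O6 is a double bond in the reactant and a triple bond in carbon monoxide. The changed group sits on C5, an atom that neither gains nor loses a neighbour and is directly bonded to the bridgehead C8. In the trifluoroacetyl member C5 carries a carbonyl group bearing a trifluoromethyl group; in the 3-fluorophenyl member it carries a benzene ring with fluorine meta to the point of attachment. Each reaction gives two products: carbon monoxide, made of C9 and O6, and a cyclohexadiene with conjugated double bonds C3-C2 and C5-C8, still bearing the methyl group on C3 and the changed group on C5.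

Either member's barrier starts from the reactant at its lowest located minimum; every barrier below is an electronic energy at B3LYP-D3(BJ)/def2-SVP; both media are asked on one set of geometries, optimised in the gas phase; gaps of 1.0 kcal/mol or less are left uncalled.

In the gas phase the calculation gives 35.6 kcal/mol for the trifluoroacetyl member and 36.5 kcal/mol for the 3-fluorophenyl member; the gap, 0.9 kcal/mol, is too close to call.

For the trifluoroacetyl member the barrier in a conductor-like polarizable continuum model of acetonitrile is 37.3 kcal/mol, for the 3-fluorophenyl member it is 38.7 kcal/mol: the trifluoroacetyl member has the lower one, by 1.4 kcal/mol.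

The change from the gas phase to the conductor-like model of acetonitrile moves the trifluoroacetyl member's barrier by +1.7 kcal/mol and the 3-fluorophenyl member's by +2.2 kcal/mol: the gap (the 3-fluorophenyl member's barrier less the trifluoroacetyl member's) goes from +0.9 kcal/mol to +1.4 kcal/mol and so moves by 0.5 kcal/mol.

Taking the counted pairs of the class together, 320 pairs of 264 reactions, a barrier's move has a median size of 2.0 kcal/mol, a gap's move one of 0.3 kcal/mol, and eight of ten gaps move by no more than 0.6 kcal/mol; the order that is called in the gas phase, in 131 pairs, stands in the conductor-like model of acetonitrile in 116, is turned round in none and is too close to call in 15; this pair is one of those counted.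

For a further pair of this class, carry the gap over from the gas phase to the conductor-like model of acetonitrile unchanged and allow 0.6 kcal/mol, which covers eight cases of ten; against a gap's 0.3 kcal/mol, a barrier's own median move is 2.0 kcal/mol: twice as much or more; how true the continuum model is lies outside these numbers.

This pair's gap moves by 0.5 kcal/mol, within the 0.6 kcal/mol that eight of ten keep; in the gas phase the two are too close to call; in the conductor-like model of acetonitrile the trifluoroacetyl member has the lower barrier.

How often such an estimate holds was counted on some computed cases of the class; for further cases it may hold less often.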